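Start with the bonds, as the reaction draws them: `CCOC(=O)[C:1]1=[CH:4][CH2:6][S:5](=O)(=O)[C:2]1(C)C>>CCOC(=O)[C:1]([CH:4]=[CH2:6])=[C:2](C)C.O=[S:5]=O`. Two bonds break, C6-S5 and C2-S5, and the sulfur leaves with both of its oxygens. Meanwhile C4-C1 drops to a single bond, and C6-C4 and C1-C2 each rise to a double bond. The ring you begin with has five atoms, and the carbon skeleton comes out open. As drawn, from left to right, this step is a cheletropic loss of sulfur dioxide from a 3-sulfolene to a diene.

So how high is the barrier? And when one saddle point can be quoted as several numbers, which number do you mean? How far does it move when you change the kind of energy, the method or the surroundings? Let's take those questions in turn.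

For what comes now, unless the sentence names something else, read every energy as electronic energy at ωB97M-V/def2-TZVP on geometries from B3LYP-D3(BJ)/def2-SVP in the gas phase and every barrier as measured from the reactant at its lowest located minimum. Begin with the bare figure: the calculation finds a 37.9 kcal/mol barrier in electronic energy above the reactant at its lowest located minimum at ωB97M-V/def2-TZVP//B3LYP-D3(BJ)/def2-SVP in the gas phase.

What happens once the nuclei count? With their zero-point motion, you reach a 35.8 kcal/mol barrier in electronic energy with zero-point energy above the reactant at its lowest located minimum at ωB97M-V/def2-TZVP//B3LYP-D3(BJ)/def2-SVP in the gas phase. Pass on to enthalpy and you read a 36.2 kcal/mol barrier in enthalpy above the reactant at its lowest located minimum at ωB97M-V/def2-TZVP//B3LYP-D3(BJ)/def2-SVP in the gas phase. Step on to free energy and you have a 35.0 kcal/mol barrier in free energy (harmonic, 1 atm) above the reactant at its lowest located minimum at ωB97M-V/def2-TZVP//B3LYP-D3(BJ)/def2-SVP in the gas phase. Swap the treatment of the low modes and you meet a 35.2 kcal/mol barrier in free energy (low modes after Grimme, 1 atm) above the reactant at its lowest located minimum at ωB97M-V/def2-TZVP//B3LYP-D3(BJ)/def2-SVP in the gas phase.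

What about the standard state? For dissolved species, the standard state of a free energy is the reference concentration at which each species is taken to be present. Harmonic modes on that footing give a 35.0 kcal/mol barrier in free energy (harmonic, 1 M) above the reactant at its lowest located minimum at ωB97M-V/def2-TZVP//B3LYP-D3(BJ)/def2-SVP in the gas phase. The other treatment of the low modes gives a 35.2 kcal/mol barrier in free energy (low modes after Grimme, 1 M) above the reactant at its lowest located minimum at ωB97M-V/def2-TZVP//B3LYP-D3(BJ)/def2-SVP in the gas phase.

Now hold the structures still and change the method that prices them. One set of structures, the saddle point and the minima on both sides as optimised at B3LYP-D3(BJ)/def2-SVP, gives a barrier in electronic energy above the reactant at its lowest located minimum in the gas phase of 23.9 kcal/mol at B3LYP-D3(BJ)/def2-SVP, 31.7 kcal/mol at PBE0-D3(BJ)/def2-SVP, 34.0 kcal/mol at ωB97X-D/6-311+G(d,p) and 37.9 kcal/mol at ωB97M-V/def2-TZVP. How far does each of these stand from the figure of the method that made the geometries? With B3LYP-D3(BJ)/def2-SVP as the reference, PBE0-D3(BJ)/def2-SVP//B3LYP-D3(BJ)/def2-SVP gives a barrier, counted from the reactant at its lowest located minimum, that is 7.8 kcal/mol higher, in electronic energy in the gas phase. Likewise, with B3LYP-D3(BJ)/def2-SVP as the reference, ωB97X-D/6-311+G(d,p)//B3LYP-D3(BJ)/def2-SVP gives a barrier, counted from the reactant at its lowest located minimum, that is 10.1 kcal/mol higher, in electronic energy in the gas phase.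

Last comes the medium, and you have four continuum settings to walk through. Does a surrounding continuum move the barrier? Take the polar pair: the barrier, counted from the reactant at its lowest located minimum, rises by 1.7 kcal/mol on the way from the gas phase into a conductor-like polarizable continuum model of acetonitrile, at B3LYP-D3(BJ)/def2-SVP, in electronic energy. Likewise, the barrier, counted from the reactant at its lowest located minimum, rises by 1.4 kcal/mol on the way from the gas phase into the SMD (solvation model based on density) continuum model of acetonitrile, at B3LYP-D3(BJ)/def2-SVP, in electronic energy. Now the other pair. The barrier, counted from the reactant at its lowest located minimum, moves by 1.0 kcal/mol on the way from the gas phase into a conductor-like polarizable continuum model of toluene, at B3LYP-D3(BJ)/def2-SVP, in electronic energy: the two values count as about the same. In the same way, the barrier, counted from the reactant at its lowest located minimum, moves by 0.6 kcal/mol on the way from the gas phase into the SMD (solvation model based on density) continuum model of toluene, at B3LYP-D3(BJ)/def2-SVP, in electronic energy: the two values count as about the same.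

And where does the step lead? The path ends with a reaction energy of 3.2 kcal/mol in electronic energy between the minima at the two ends of the path at B3LYP-D3(BJ)/def2-SVP in the gas phase. The step carries a reaction energy of 15.1 kcal/mol in electronic energy between the minima at the two ends of the path at ωB97M-V/def2-TZVP//B3LYP-D3(BJ)/def2-SVP in the gas phase.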